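`C[C:5](=O)[N:2](C)O[CH:7]=[O:8]`

Two bonds have to be made and one has to go: N2-C7 forms, C5-O8 forms, and N2-C5 breaks. The reactant is `C[C:5](=O)[N:2](C)O[CH:7]=[O:8]`, in which N2 carries a methyl group, the acetyl carbon C5 and an oxygen that leads on to the formyl carbon C7. The product is `C[C:5](=O)[O:8][C@@H:7]1O[N:2]1C`.

What does that amount to in the drawn structures? The acetyl group leaves N2 and ends up on O8, the former formyl oxygen. N2 bonds to C7, so a three-membered ring of C7, its oxygen and N2 closes. The double bond C7-O8 drops to a single bond.

Which atoms take part at the saddle point? N2, C5, O8 and C7, and there they form a ring of four atoms.

How high is the climb, and how much does the answer depend on the level that is asked? A convention is needed here: energies are given in electronic energy at B3LYP-D3(BJ)/def2-SVP in the gas phase, unless something else is named, and a barrier is counted from the minimum at the reactant end of the path. The saddle point and the minima on both sides were optimised at that level, and every other level is a single point on those geometries.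

What does the geometry's own level say? The calculation gives a barrier of 59.3 kcal/mol in electronic energy above the minimum at the reactant end of the path at B3LYP-D3(BJ)/def2-SVP in the gas phase. The product end lies at a reaction energy of 31.6 kcal/mol in electronic energy between the minima at the two ends of the path at B3LYP-D3(BJ)/def2-SVP in the gas phase.

What remains when the dispersion term is left out? The calculation then gives a barrier of 59.3 kcal/mol in electronic energy above the minimum at the reactant end of the path at B3LYP/def2-SVP//B3LYP-D3(BJ)/def2-SVP in the gas phase, and at B3LYP-D3(BJ)/def2-SVP, in electronic energy, the D3(BJ) dispersion term moves the barrier, counted from the minimum at the reactant end of the path, by 0.0 kcal/mol, which counts as about the same. For the two ends it gives a reaction energy of 30.4 kcal/mol in electronic energy between the minima at the two ends of the path at B3LYP/def2-SVP//B3LYP-D3(BJ)/def2-SVP in the gas phase.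

What does the next level give? The result is a barrier of 57.7 kcal/mol in electronic energy above the minimum at the reactant end of the path at M06-2X/def2-TZVP//B3LYP-D3(BJ)/def2-SVP in the gas phase. As for the shift, set against B3LYP-D3(BJ)/def2-SVP, M06-2X/def2-TZVP//B3LYP-D3(BJ)/def2-SVP lowers the barrier, counted from the minimum at the reactant end of the path, by 1.6 kcal/mol, both in electronic energy in the gas phase. Between the ends the calculation gives a reaction energy of 25.5 kcal/mol in electronic energy between the minima at the two ends of the path at M06-2X/def2-TZVP//B3LYP-D3(BJ)/def2-SVP in the gas phase.

And the remaining level? Here the calculation gives a barrier of 56.6 kcal/mol in electronic energy above the minimum at the reactant end of the path at ωB97M-V/def2-TZVP//B3LYP-D3(BJ)/def2-SVP in the gas phase, along with a reaction energy of 26.7 kcal/mol in electronic energy between the minima at the two ends of the path at ωB97M-V/def2-TZVP//B3LYP-D3(BJ)/def2-SVP in the gas phase. As for the shift, set against B3LYP-D3(BJ)/def2-SVP, ωB97M-V/def2-TZVP//B3LYP-D3(BJ)/def2-SVP lowers the barrier, counted from the minimum at the reactant end of the path, by 2.7 kcal/mol, both in electronic energy in the gas phase.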